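`[CoH:3]<-1(<-[C-]#[O+])(<-[CH2:1]=[CH:4]1CS/C=C(\n1c(=O)onc1C(=O)c1ccc(Br)cc1)C)(<-[C-]#[O+])<-[P:5](c1ccccc1)(c1ccccc1)c1ccccc1`

The organic partner is an allyl thioether, held on Co3 side-on through its terminal alkene C1-C4; the far end of the molecule carries a five-membered oxadiazolone ring and a bromobenzoyl group. So here is the cobalt hydride alkene complex turning into the cobalt alkyl: `[CoH:3]<-1(<-[C-]#[O+])(<-[CH2:1]=[CH:4]1CS/C=C(\n1c(=O)onc1C(=O)c1ccc(Br)cc1)C)(<-[C-]#[O+])<-[P:5](c1ccccc1)(c1ccccc1)c1ccccc1>>[Co:3](<-[C-]#[O+])(<-[C-]#[O+])([CH2:1][CH2:4]CS/C=C(/C)n1c(=O)onc1C(=O)c1ccc(cc1)Br)<-[P:5](c1ccccc1)(c1ccccc1)c1ccccc1`

The step is a hydride shift from cobalt to the inner carbon of a bound alkene. The ligands of Co3 at the start include triphenylphosphine and two carbon monoxide ligands. A neural network potential named OrbMol v2 produced energies and structures; OrbMol v2 approximates ωB97M-V/def2-TZVPD, and a small network trained at this level on like steps corrected energies and geometries alike. All three points were calculated as singlets. One arrangement of the ligands was computed.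

The forecaster had the drawing, the kind of step, the method and a note on the starting form, but no number. The forecaster read the start as a crowded, electron-rich hydride, with the phosphine donating strongly and the carbonyls keeping C4 electrophilic. It reasoned that the alkene first had to turn into the plane holding Co3 and H3, and it counted that cost into the barrier, as the turned form enjoyed weaker back-donation. It judged that delivery to C4 left cobalt on the unhindered terminal carbon C1, which suited the phosphine, while the thioether-bearing methylene on C4 added some strain. It still expected an easy transfer, as hydrogen shifts to cobalt-bound alkenes usually were. It reasoned that the new bond between C4 and H3 could stay by the metal and recover much of the lost bonding, and it judged the bonds traded nearly balanced, giving a slightly downhill step. It expected a fairly early to central saddle point, with the cobalt-hydrogen bond only modestly stretched and the forming bond to C4 still long.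

Now the calculation, geometry first. C4-H3 forms while Co3-H3 and Co3-C4 turn into an agostic contact. At the outset Co3-H3 is 1.46 Å, at the top 1.49 Å, at the finish 1.75 Å. At the top C4-H3 is 1.62 Å, at the finish 1.17 Å. Co3-C4 runs from 2.09 Å through 2.10 Å at the top to 2.23 Å. Verdicts on the forecast lengths: the guess for C4-H3 at the transition state, 1.70 Å, came out 0.08 Å too long, and for Co3-H3 at the transition state the forecast was 1.54 Å, 0.05 Å too long. Now the motion around the metal: at the start the alkene lies across the line from Co3 to H3, and at the transition state it is still partly turned. On Co3, P5 starts opposite H3, and at the end it stands beside H3. At the top the angle C1-Co3-H3 comes to 86°, and the angle Co3-H3-C4 is 85° at the top. Over on the organic side, C4-C1 is 1.39 Å at the outset, 1.41 Å at the top and 1.50 Å at the finish, and at the top Co3-C1 is 2.05 Å, at the finish 1.96 Å. At the outset Co3-P5 is 2.23 Å, at the top 2.18 Å, at the finish 2.18 Å. It is not drawn, but at the end H3 and C4 are still held by Co3, an agostic contact.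

Gas-phase electronic energy is meant, measured from the starting minimum. The calculation shows a 6.7 kcal/mol barrier. The path began from one initial conformer. The guess for the barrier, 11.0 kcal/mol, came out 4.3 kcal/mol too high. The end lies 2.0 kcal/mol below the start, and the profile gives 8.7 kcal/mol for the reverse step. The guess for end minus start, -3.0 kcal/mol, ended up 1.0 kcal/mol too low. The electronic energies contain no zero-point energy, while a hydrogen moves in this step. Just this step of the cycle was calculated. No other reactive group of the molecule was tested. The drawing fixed which carbon ends on cobalt, and the calculation did not choose it.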